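Which bonds have to be made and broken in the step `C1CO[B:1]([CH2:6][CH:3]=[CH2:2])O1.C=C[CH:5]=[O:4]>>C=C[C@@H:5]([CH2:2][CH:3]=[CH2:6])[O:4][B:1]1OCCO1`, and what is its barrier? The step drawn here, read from left to right, is an allylboration of an aldehyde. Two bonds form, C2-C5 and B1-O4, and one breaks, C6-B1. The boron compound `[CH2:2]=[CH:3][CH2:6][B:1]1OCCO1` has B1 in a five-membered ring with two oxygen atoms and two methylene carbons. Its third substituent is an allyl chain attached through the methylene carbon C6, with C3 as the middle carbon and C2 as the terminal methylene carbon of the double bond C2-C3. The aldehyde `C=C[CH:5]=[O:4]` has C5 as its carbonyl carbon, double-bonded to O4 and carrying one hydrogen and a vinyl group. C2 attaches to C5, and O4 attaches to B1. C2-C3 drops to a single bond, C3-C6 rises to a double bond, and O4-C5 drops to a single bond. In the product `[CH2:6]=[CH:3][CH2:2][C@H:5](C=C)[O:4][B:1]1OCCO1`, C5 is a stereocentre, drawn in one configuration, with four different substituents: hydrogen, O4, the vinyl group and the new chain through C2, which ends in the methylene carbon C6. B1 has three oxygen neighbours. A barrier is counted from the separated molecules; one level serves throughout, B3LYP-D3(BJ)/def2-SVP, and the energies are electronic; no structure was relaxed in a solvent model: each such model acts on the gas-phase geometries as they are. The transition state computed for this step is a boat; the chair lies lower in energy. This step's barrier stands at 7.4 kcal/mol in the gas phase and at 8.5 kcal/mol in a conductor-like polarizable continuum model of toluene, and the shift is +1.1 kcal/mol. In the class as counted, 56 steps, the same change of medium shifts the barrier by +0.7 kcal/mol in the median, and by +0.4 kcal/mol to +1.3 kcal/mol in eight of ten; this step, itself counted, lies within that span. If a further step of this class is in question, add 0.7 kcal/mol to the value in the gas phase, and the result estimates that step's barrier in the conductor-like model of toluene; the margin that goes with the estimate is 0.6 kcal/mol, the span's greatest distance from the median; the margin is on the shift alone, not on how true the continuum model is; with 0.6 kcal/mol of margin on 0.7 kcal/mol, eight cases of ten share the sign of the shift, while its size runs from +0.4 kcal/mol to +1.3 kcal/mol. For the step at hand, 7.4 kcal/mol plus 0.7 kcal/mol gives 8.1 kcal/mol, beside 8.5 kcal/mol computed in the conductor-like model of toluene; the two lie 0.4 kcal/mol apart, inside the margin; with nothing added the gap would be 1.1 kcal/mol. This step's gas-phase barrier is better taken from ωB97M-V/def2-TZVP, which on the same geometries gives 15.0 kcal/mol.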